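`C[C:6]#[N+:10][CH-:8][C:7](Cl)=[C:5](C)[CH3:1]`

The bond to make is H1-C6 and the bond to break is H1-C1, and everything else gets read from this drawing: `C[C:6]#[N+:10][CH-:8][C:7](Cl)=[C:5](C)[CH3:1]>>C/[CH:6]=[N:10]/[CH:8]=[C:7](/Cl)[C:5](C)=[CH2:1]`. The step drawn here, read from left to right, is a [1,6] shift of hydrogen from a methyl group, cis to the dipole on the far carbon of the vinyl group, to the nitrile carbon of a C-vinyl nitrile ylide, giving a 2-azatriene.

Left side, atom by atom. C6 is the nitrile carbon: it carries a methyl group and a triple bond to N10, and N10 has the formal plus charge. N10 is bonded to C8, which has the formal minus charge and one hydrogen. C8 is bonded to C7, C7 holds the chlorine and a double bond to C5, and C5 holds two methyl groups. One of those methyls is C1, and H1 is one of its hydrogens.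

Right side: the former H1 sits on C6, the formal charges are gone, and the double bonds run C6 to N10, C8 to C7 and C5 to C1, with C1 now a methylene end. Chlorine stays on C7, and the remaining methyl stays on C5. So, reading the two sides against each other, C1-C5 gains double-bond character, C7-C8 rises to a double bond and C5-C7 drops to a single bond. H1 has to get from one end of the chain of bonds running C1, C5, C7, C8, N10, C6 to the other.

Three things to pin down: where the transition state stands on the path, how high it is, and how far H1-C1 and H1-C6 have got there.

Conventions for these notes: unless the sentence names something else, read every energy as electronic energy at B3LYP-D3(BJ)/def2-SVP in the gas phase and every barrier as measured from the minimum at the reactant end of the path. Also, bond orders are Wiberg bond orders in the IAO basis. Along the path the bonds change in one stage.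

Watching H1 between C1 and C6, at 26% of the stretch of the path in which the bonds change, the electronic energy at B3LYP-D3(BJ)/def2-SVP in the gas phase is 6.6 kcal/mol above the minimum at the reactant end of the path, with H1-C6 at 1.87 Å (bond order 0.10), H1-C1 at 1.13 Å (0.84).

Where does the transition state lie? 56% of the stretch of the path in which the bonds change lies before the transition state.

How high is it? The calculation gives a barrier of 10.4 kcal/mol above the minimum at the reactant end of the path, in electronic energy at B3LYP-D3(BJ)/def2-SVP in the gas phase. Right beside it stands a barrier of 13.7 kcal/mol above the minimum at the reactant end of the path, in electronic energy at ωB97M-V/def2-TZVP//B3LYP-D3(BJ)/def2-SVP in the gas phase.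

How far have H1-C6 and H1-C1 gone in bond order at the transition state? At the transition state the two forming and breaking bonds stand, on average, at 41% of their change in bond order; under 40% counts as early and over 60% as late, so it is central; the per cent of the stretch measures something else, the place on the way.

Back on the path, with H1 between C1 and C6 again, at 76% of the stretch of the path in which the bonds change, the electronic energy at B3LYP-D3(BJ)/def2-SVP in the gas phase is 1.1 kcal/mol above the minimum at the reactant end of the path, with H1-C6 at 1.14 Å (bond order 0.77), H1-C1 at 1.69 Å (0.14).

From the point at 76% of that stretch the energy has 18.9 kcal/mol yet to fall to the minimum at the product end of the path. Overall the step comes to a reaction energy of -17.8 kcal/mol between the minima at the two ends of the path, in electronic energy at B3LYP-D3(BJ)/def2-SVP in the gas phase.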